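Look at the two molecules on the board, `N#CC[C@H]1COC1=O` and `O=C1OC[C@H]1c1ccccn1`. Each is a four-membered lactone, and they differ in one group only. Here is one of the reactions with its atoms numbered: `N#CC[C@H:2]1[CH2:6][O:4][C:1]1=O>>N#CC[CH:2]=[CH2:6].O=[C:1]=[O:4]`. What sits where? C1 is the carbonyl carbon, O4 the ring oxygen, C6 the ring methylene, and C2 carries the group that varies. In one molecule that group is cyanomethyl, with a methylene between C2 and the cyano group; in the other it is 2-pyridyl, with the ring bonded straight to C2. What must happen? C2-C1 breaks, C6-O4 breaks, C2-C6 rises to a double bond and O4-C1 rises to a double bond, giving carbon dioxide and an alkene. You see that the change sits right on a reacting atom.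

What would you predict from the structures alone? The forecaster reasoned that a group on C2 able to spread charge or conjugate with the new double bond would pull the transition state down. It reasoned that the directly bonded 2-pyridyl ring would do both. It reasoned that the cyano group would act only inductively through the methylene. The forecaster expected the 2-pyridyl member to have the clearly lower barrier, and it guessed a size for the gap.

Now the energies. Unless something else is named, an energy here is an electronic energy at ωB97M-V/def2-TZVP on geometries from B3LYP-D3(BJ)/def2-SVP in the gas phase, and a barrier is counted from the reactant at its lowest located minimum. The blind forecast that the 2-pyridyl member would have the lower barrier holds: the barrier in electronic energy above the reactant at its lowest located minimum at ωB97M-V/def2-TZVP//B3LYP-D3(BJ)/def2-SVP in the gas phase for the 2-pyridyl member, 41.2 kcal/mol, is lower than that for the cyanomethyl member, 44.3 kcal/mol. As for the size of the gap, the blind forecast of 4.0 kcal/mol for the gap by which the 2-pyridyl member would lie below the other, both barriers taken in electronic energy above the reactant at its lowest located minimum at ωB97M-V/def2-TZVP//B3LYP-D3(BJ)/def2-SVP in the gas phase, came out 0.9 kcal/mol too large, which counts as a hit. How does that look from one member to the other? The barrier in electronic energy above the reactant at its lowest located minimum at ωB97M-V/def2-TZVP//B3LYP-D3(BJ)/def2-SVP in the gas phase of the cyanomethyl member lies 3.1 kcal/mol above that of the 2-pyridyl member.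

Now go to the transition states, one bond at a time. By bond order is meant the Wiberg bond order in the IAO basis, at B3LYP-D3(BJ)/def2-SVP. The varied group sits on C2, and that brings you to C2-C1. How long is it at each saddle point? In the optimised structures, C2-C1 at the transition state of the cyanomethyl member, 1.84 Å, is shorter than that bond at the transition state of the 2-pyridyl member, 1.89 Å. How far has it come? C2-C1 stands at 47% of its change in bond order at the transition state of the cyanomethyl member, and C2-C1 stands at 52% of its change in bond order at the transition state of the 2-pyridyl member.

Then take C6-O4, the carbon-oxygen bond at the other end of the ring. What is its length? C6-O4 at the transition state of the 2-pyridyl member, 2.01 Å, is shorter than that bond at the transition state of the cyanomethyl member, 2.07 Å. And its progress? The share of its change in bond order that C6-O4 has made at the transition state of the 2-pyridyl member, 66%, and that at the transition state of the cyanomethyl member, 71%, are about the same. Set the two breaking bonds of the cyanomethyl member side by side: at the transition state of the cyanomethyl member, C6-O4 is further along than C2-C1. Where on the path do the saddle points stand? The transition state is central in both members.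

Where does the step end, once carbon dioxide has gone? For the two ends of the step, the calculation finds that the reaction energy in electronic energy between the separate, relaxed molecules of the two sides at ωB97M-V/def2-TZVP//B3LYP-D3(BJ)/def2-SVP in the gas phase for the 2-pyridyl member, -11.4 kcal/mol, and that for the cyanomethyl member, -11.7 kcal/mol, are about the same.

Does the C6-O4 distance at the transition state go along with the barrier here?

In this pair the lower barrier in electronic energy above the reactant at its lowest located minimum at ωB97M-V/def2-TZVP//B3LYP-D3(BJ)/def2-SVP in the gas phase goes with the shorter C6-O4 distance at the transition state.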